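We start at the frontier orbitals of the two molecules on the board: partner A is `CC(=O)[CH:7]=[N+:2]=[N-:4]`, which bears N2, N4 and C7, and partner B is `C[C:9](=[S:3])C1CC1`, which bears S3 and C9. Partner A brings the HOMO of partner A at -6.8 eV at B3LYP-D3(BJ)/def2-SVP and the LUMO of partner A at -2.0 eV at B3LYP-D3(BJ)/def2-SVP. Partner B brings the HOMO of partner B at -5.8 eV at B3LYP-D3(BJ)/def2-SVP and the LUMO of partner B at -1.8 eV at B3LYP-D3(BJ)/def2-SVP. Which pairing of a filled orbital with an empty one lies closer in energy? The gap from the HOMO of partner A to the LUMO of partner B at B3LYP-D3(BJ)/def2-SVP, 5.0 eV, is larger than the gap from the HOMO of partner B to the LUMO of partner A at B3LYP-D3(BJ)/def2-SVP, 3.9 eV.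

Now the step itself, as drawn: `CC(=O)[CH:7]=[N+:2]=[N-:4].C[C:9](C1CC1)=[S:3]>>CC(=O)[C@H:7]1[N:2]=[N:4][C@:9](C)(C2CC2)[S:3]1`. As drawn, from left to right, this step is a 1,3-dipolar cycloaddition of a diazo compound to a thiocarbonyl group. Reading the drawing, two bonds have to form, C7-S3 and N4-C9, and they close a ring of five atoms. S3-C9 drops to a single bond and C7-N2 drops to a single bond, while N2-N4 is drawn double on both sides. C7 carries a hydrogen and the carbonyl group, and C9 carries a methyl group and a cyclopropyl ring. Three questions stand open: do the two new bonds grow at one pace, where between reactant and product does the saddle point lie, and which partner gives up charge?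

For what comes next, the charges are IAO charges and the bond orders are of Wiberg's kind, in the IAO basis, at B3LYP-D3(BJ)/def2-SVP. The optimised saddle point, with a single imaginary frequency of 381i cm-1, has 2.42 Å for C7-S3 and 2.10 Å for N4-C9 at the transition state. For comparison we set beside them C7-S3 measuring 1.84 Å at the product end of the path and N4-C9 measuring 1.48 Å. How far has each new bond come? The bond order of C7-S3 at the transition state, 0.36, and that of N4-C9, 0.39, are about the same. On average the two forming bonds stand at 39% of their change in bond order at the transition state, and the saddle point is early. Along the path N4-C9 and C7-S3 change together, and the path has a single stage. At the saddle point the multiple bonds of the two partners show a bond order of 1.28 for C7-N2 at the transition state, a bond order of 1.41 for S3-C9 and a bond order of 2.24 for N2-N4. As for the direction of charge, partner A has given up 0.10 e of charge at the transition state, and partner B has taken up 0.10 e of charge at the transition state.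

How high is the climb to this saddle point, and where does the step end? Energies are given in electronic energy at ωB97M-V/def2-TZVP//B3LYP-D3(BJ)/def2-SVP in the gas phase, unless something else is named, and a barrier is counted from the complex of the two partners. The calculation gives a 19.4 kcal/mol barrier in electronic energy above the complex of the two partners at ωB97M-V/def2-TZVP//B3LYP-D3(BJ)/def2-SVP in the gas phase. The step closes with a reaction energy of -15.4 kcal/mol in electronic energy between the minima at the two ends of the path at ωB97M-V/def2-TZVP//B3LYP-D3(BJ)/def2-SVP in the gas phase.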